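`C[C:8]1(C)[CH:5]=[CH:7][C:9](c2ncco2)=[CH:4][S:1]1`

Question: what is the barrier of the step below, and how does its value depend on the kind of energy quoted?

Answer: the structures come first. The ring has six atoms: S1, C8, C5, C7, C9 and C4. Two methyl groups sit on C8, the saturated ring carbon bonded to S1. An oxazole ring sits on C9, and C9 is double-bonded to C4, the ring carbon on the other side of S1. C5, C7 and C4 each carry one hydrogen. The reaction as drawn is `C[C:8]1(C)[CH:5]=[CH:7][C:9](c2ncco2)=[CH:4][S:1]1>>C[C:8](C)=[CH:5]/[CH:7]=[C:9](/c1ncco1)[CH:4]=[S:1]`.

As drawn, from left to right, this step is a six-electron ring opening of a 2H-thiopyran, in which the bond from sulfur to the saturated ring carbon breaks, to an open-chain thiocarbonyl compound with a cis middle double bond.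

S1-C8 breaks. In the open chain, S1-C4, C8-C5 and C7-C9 each rise to a double bond, while C5-C7 and C9-C4 each drop to a single bond.

What could one expect from these structures alone? The forecaster reasoned that the carbon-sulfur pi bond would be weak, so the ring should lie below the open chain. The two methyl groups should offset part of this by stabilising the new C8-C5 double bond. The oxazole ring should favour the open chain slightly through extended delocalization. Overall the opening was expected to be uphill. The forecaster assumed that a longer and weaker sigma bond would help the sulfur ring. It reasoned that the poor thiocarbonyl product would still put the barrier above that of the oxygen analogue, with a late and product-like transition state. The two methyl groups should lower the barrier a little.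

Now the numbers. Energies are given in electronic energy at ωB97M-V/def2-TZVP//B3LYP-D3(BJ)/def2-SVP in the gas phase and a barrier is counted from the reactant at its lowest located minimum, unless something else is named.

The calculation gives a barrier that comes to 31.6 kcal/mol above the reactant at its lowest located minimum, in electronic energy at ωB97M-V/def2-TZVP//B3LYP-D3(BJ)/def2-SVP in the gas phase. Concerning the height of this saddle point, the blind forecast of 31.0 kcal/mol for the barrier in electronic energy above the reactant at its lowest located minimum at ωB97M-V/def2-TZVP//B3LYP-D3(BJ)/def2-SVP in the gas phase lies 0.6 kcal/mol under the calculated value and counts as a hit.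

The other kinds of energy follow in turn. Zero-point energy is the vibrational energy that a molecule keeps even in its lowest vibrational state. With this term included, the step has a barrier that comes to 30.1 kcal/mol above the reactant at its lowest located minimum, in electronic energy with zero-point energy at ωB97M-V/def2-TZVP//B3LYP-D3(BJ)/def2-SVP in the gas phase. Enthalpy brings a barrier that comes to 30.2 kcal/mol above the reactant at its lowest located minimum, in enthalpy at ωB97M-V/def2-TZVP//B3LYP-D3(BJ)/def2-SVP in the gas phase. Passing to free energy, the step shows a barrier that comes to 29.8 kcal/mol above the reactant at its lowest located minimum, in free energy (harmonic, 1 atm) at ωB97M-V/def2-TZVP//B3LYP-D3(BJ)/def2-SVP in the gas phase. The treatment of the low modes yields a barrier that comes to 29.8 kcal/mol above the reactant at its lowest located minimum, in free energy (low modes after Grimme, 1 atm) at ωB97M-V/def2-TZVP//B3LYP-D3(BJ)/def2-SVP in the gas phase. The standard state comes next, with a barrier that comes to 29.8 kcal/mol above the reactant at its lowest located minimum, in free energy (harmonic, 1 M) at ωB97M-V/def2-TZVP//B3LYP-D3(BJ)/def2-SVP in the gas phase and a barrier that comes to 29.8 kcal/mol above the reactant at its lowest located minimum, in free energy (low modes after Grimme, 1 M) at ωB97M-V/def2-TZVP//B3LYP-D3(BJ)/def2-SVP in the gas phase.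

Where does the step lead? The path carries a 26.8 kcal/mol reaction energy between the minima at the two ends of the path, in electronic energy at ωB97M-V/def2-TZVP//B3LYP-D3(BJ)/def2-SVP in the gas phase. The same path shows a 20.7 kcal/mol reaction energy between the minima at the two ends of the path, in electronic energy at B3LYP-D3(BJ)/def2-SVP in the gas phase. The step has a 21.2 kcal/mol reaction energy between the reactant and the product, each at its lowest located minimum, in electronic energy at ωB97M-V/def2-TZVP//B3LYP-D3(BJ)/def2-SVP in the gas phase. As for the end of the path, the blind forecast of 14.0 kcal/mol for the reaction energy in electronic energy between the reactant and the product, each at its lowest located minimum at ωB97M-V/def2-TZVP//B3LYP-D3(BJ)/def2-SVP in the gas phase lies 7.2 kcal/mol under the calculated value.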